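`C[C@H:5](c1ccoc1)[OH:9].COC[CH:2]=[O:6]`

I start with what is drawn. C5 carries a methyl group, a furan ring, the hydroxyl oxygen O9 and the hydrogen H5. C2 is an aldehyde carbon, double-bonded to O6. Next to C2 stands a methylene group, and that methylene bears a methoxy group. I write the step down: `C[C@H:5](c1ccoc1)[OH:9].COC[CH:2]=[O:6]>>C[C:5](c1ccoc1)=[O:9].COC[CH2:2][OH:6]`.

As drawn, from left to right, this step is an uncatalysed transfer of two hydrogens from an alcohol to a carbonyl group.

Now I read the bonds off the two sides. H5-C5 breaks and H5-C2 forms. O9-H9 breaks and H9-O6 forms. C5-O9 rises to a double bond. C2-O6 drops to a single bond.

What should this cost? The forecaster reasoned that a hydride would have to pass between two carbons with no metal to hold the partners. It thought the carbonyl pi bond would break while charge built on the oxygens with nothing to help. It expected the furan ring to ease the departure of H5 from C5. It reasoned that the methoxymethyl side would make C2 readier to accept the hydride. The forecaster judged that both effects would push the same way and that the cost of the transfer would remain.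

And the balance of the two sides? The forecaster reasoned that a ketone would be more stable than an aldehyde. It expected the two alcohols to differ less. It thought the ring on C5 would help the new carbonyl group. The forecaster concluded that the step should release energy.

Now I need numbers. What follows is electronic energy at ωB97M-V/def2-TZVP on geometries from B3LYP-D3(BJ)/def2-SVP in the gas phase, with each barrier counted from the separated molecules, wherever nothing else is named. The calculation arrives at a barrier that comes to 21.1 kcal/mol above the separated molecules, in electronic energy at ωB97M-V/def2-TZVP//B3LYP-D3(BJ)/def2-SVP in the gas phase. The blind forecast of 41.0 kcal/mol for the barrier in electronic energy above the separated molecules at ωB97M-V/def2-TZVP//B3LYP-D3(BJ)/def2-SVP in the gas phase proved 19.9 kcal/mol too high.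

That is the bare electronic energy, and I move on from it one kind at a time. Zero-point energy is the vibrational energy that a molecule keeps even at absolute zero. Counting it, I reach a barrier that comes to 18.4 kcal/mol above the separated molecules, in electronic energy with zero-point energy at ωB97M-V/def2-TZVP//B3LYP-D3(BJ)/def2-SVP in the gas phase. Enthalpy is my next stop, with a barrier that comes to 17.8 kcal/mol above the separated molecules, in enthalpy at ωB97M-V/def2-TZVP//B3LYP-D3(BJ)/def2-SVP in the gas phase. Then I turn to free energy and write down a barrier that comes to 30.9 kcal/mol above the separated molecules, in free energy (harmonic, 1 atm) at ωB97M-V/def2-TZVP//B3LYP-D3(BJ)/def2-SVP in the gas phase. The treatment of the low modes comes next, and I note a barrier that comes to 31.9 kcal/mol above the separated molecules, in free energy (low modes after Grimme, 1 atm) at ωB97M-V/def2-TZVP//B3LYP-D3(BJ)/def2-SVP in the gas phase. The standard state remains. In the harmonic treatment I note a barrier that comes to 29.0 kcal/mol above the separated molecules, in free energy (harmonic, 1 M) at ωB97M-V/def2-TZVP//B3LYP-D3(BJ)/def2-SVP in the gas phase. With the low modes after Grimme I settle on a barrier that comes to 30.0 kcal/mol above the separated molecules, in free energy (low modes after Grimme, 1 M) at ωB97M-V/def2-TZVP//B3LYP-D3(BJ)/def2-SVP in the gas phase.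

Now I follow the step to its end. The path shows a reaction energy of -7.6 kcal/mol between the minima at the two ends of the path, in electronic energy at ωB97M-V/def2-TZVP//B3LYP-D3(BJ)/def2-SVP in the gas phase. I also have a reaction energy of -6.8 kcal/mol between the minima at the two ends of the path, in electronic energy at B3LYP-D3(BJ)/def2-SVP in the gas phase. The two sides yield a reaction energy of -10.7 kcal/mol between the separate, relaxed molecules of the two sides, in electronic energy at ωB97M-V/def2-TZVP//B3LYP-D3(BJ)/def2-SVP in the gas phase. The blind forecast of -6.0 kcal/mol for the reaction energy in electronic energy between the separate, relaxed molecules of the two sides at ωB97M-V/def2-TZVP//B3LYP-D3(BJ)/def2-SVP in the gas phase proved 4.7 kcal/mol too high.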